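How high is the barrier to turning an amide about its axis? I start from the drawings. Here is molecule A: `c1cc(cc(C(F)(F)F)c1O[C@H]1[CH2:2][N:1]([C:6](=[O:5])[CH:4]2CCN(c3ccnc(c3)OC)CC2)[CH2:3]CC1)Cl`. Here is molecule B: `[CH2:13]1[N:11]([C:9]([C:10](=[O:12])c2ccccc2)=[O:8])[C@H:7](C(CCCCc2ccccc2)=O)CC1`.

In each the step is a rotation around the bond from carbon to nitrogen in a tertiary amide. I read molecule A first: C6 carries O5 and C4, and N1 joins C2 and C3 inside a piperidine ring. In molecule B, C9 carries O8 and C10, and N11 joins C7 and C13 inside a pyrrolidine ring. I see the same core in both: a carbonyl group on a ring nitrogen, with a ring carbon on each side of that nitrogen. The neighbours differ. C4 belongs to a second piperidine ring. C10 is a ketone carbon, bonded to O12 and a phenyl ring. C7 bears a side chain with its own ketone, whereas C2 and C3 are methylene carbons.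

I need numbers now. The source of both geometries and energies is OrbMol v2 (a neural network potential). I take molecule A first. Gas-phase electronic energy is meant, counted from the starting form. I find a saddle point 13.6 kcal/mol above the start for molecule A. One starting conformer of each molecule was followed. The end of molecule A lies 2.8 kcal/mol above the start. I also get a return barrier of molecule A of 10.8 kcal/mol. The side of O5 of molecule A is held by C3 in the first minimum and by C2 in the second minimum. The torsion angle O5-C6-N1-C3 of molecule A is about 0° in the first minimum, 70° in the transition state and about 160° in the second minimum. C6-N1 of molecule A reads 1.44 Å at the saddle, against 1.36 Å in the first minimum and 1.36 Å in the second minimum. In the first minimum the sum of the three bond angles at N1 of molecule A is 360°, at the transition state about 340°, in the second minimum 357°. At the transition state both groups on N1 of molecule A lean toward O5, one on each face of the carbonyl plane. The group joined through C4-C6 of molecule A turns as well. OrbMol v2 approximates ωB97M-V in def2-TZVPD.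

I turn to the other drawing. I reach a climb of 19.9 kcal/mol to the saddle point for molecule B, and I note a return barrier of molecule B of 15.2 kcal/mol. The end of molecule B lies 4.7 kcal/mol above the start. The side of O8 of molecule B is held by C7 in the first minimum and by C13 in the second minimum. In the first minimum the torsion O8-C9-N11-C13 of molecule B is about 180°, at the transition state 50°, in the second minimum about -5°. C9-N11 of molecule B goes from 1.34 Å in the first minimum to 1.43 Å at the saddle point and to 1.35 Å in the second minimum. The total of the bond angles around N11 of molecule B reads about 330° at the saddle point, against 360° in the first minimum and 360° in the second minimum. At the transition state C7 and C13 of molecule B straddle the carbonyl plane and lean toward O8. In the first minimum the tilt about C10-C9, counted from flat, of molecule B is about 70°, at the transition state about 50°, in the second minimum about 90°. Each molecule has a single computed transition state here, and others may exist.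

I set the pair side by side. The barrier of molecule B is 6.3 kcal/mol higher than that of molecule A. I return to the drawings. C4 sits in its ring, and C10 carries O12. These are different molecules, so a gap in barrier need not come from the axis alone.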